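Take the ring as drawn, with its sulfonyl group and its tert-butyl group, and read along it with me: `CC(C)(C)[C:4]1=[CH:8][CH:9]=[CH:2][CH2:1][S:7](=O)(=O)[CH2:10]1>>CC(C)(C)[C:4](/[CH:8]=[CH:9]\[CH:2]=[CH2:1])=[CH2:10].O=[S:7]=O`. The step drawn here, read from left to right, is a cheletropic loss of sulfur dioxide from a 2,7-dihydrothiepine 1,1-dioxide to a hexa-1,3,5-triene whose middle double bond is cis along the chain. What sits at the reacting atoms? Count round the ring of the reactant and you find seven atoms: S7, C1, C2, C9, C8, C4 and C10. S7 carries two oxygens and stands between two methylene groups, C1 and C10. Next to C1 you have C2, which bears one hydrogen and is double-bonded to C9. C9 also bears one hydrogen and is joined by a single bond to C8. C8 bears one hydrogen and is double-bonded to C4. C4 bears the tert-butyl group and is joined by a single bond to C10. Which bonds break? Two of them, C1-S7 and C10-S7, and S7 leaves with its two oxygens as sulfur dioxide, a molecule of its own. What is new among the carbons? C1-C2, C9-C8 and C4-C10 each rise to a double bond; C2-C9 and C8-C4 each drop to a single bond. C1 and C10 now each end an open carbon chain as a methylene group. In this class one molecule passes through the saddle point; its barriers here are measured from the reactant at its lowest located minimum, at B3LYP-D3(BJ)/def2-SVP, on that level's own geometries and harmonic frequencies, the gas ideal at 1 atm, 298.15 K. The Gibbs free energy of activation is the electronic barrier plus the changes in zero-point energy and thermal enthalpy, plus the entropy term, which is minus the temperature times the change in entropy. This step's barrier goes from 20.2 kcal/mol in electronic energy to 16.7 kcal/mol in free energy: by -3.5 kcal/mol. -1.4 kcal/mol is the entropy term by itself: translation and nearly all rotation of the single molecule carry through to the saddle point unchanged. Four in five of 109 counted steps of the class show a correction from -4.7 kcal/mol to -3.1 kcal/mol, median -4.0 kcal/mol; this step's correction lies inside that range. With only the electronic barrier of a further step in hand: take off 4.0 kcal/mol, keep 0.9 kcal/mol as margin; at least four of five counted steps lay inside. The rule's answer for this step is 16.2 kcal/mol, the calculated barrier 16.7 kcal/mol; they part by 0.5 kcal/mol: inside the margin. This step's electronic barrier is better taken from ωB97M-V/def2-TZVP, which on the same geometries gives 37.3 kcal/mol.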